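When someone names the barrier of this step, which number do they mean, given that several can be quoted for one saddle point?

Let us take it slowly and look at the drawing before any energy: `COc1ccc(/[CH:5]=[CH:6]/[CH2:4][N:2]=[N+:8]=[N-:1])cc1>>COc1ccc([C@H:5]([CH:6]=[CH2:4])[N:1]=[N+:8]=[N-:2])cc1`. On the left, C4 is a methylene carbon that carries the azide through N2. C4 is bonded to C6, and C6 is joined by a double bond to C5. C5 bears a benzene ring with a methoxy group at the position opposite the chain. In the azide, N8 is the central nitrogen with the formal positive charge, and N1 is the terminal one. On the right, C5 still bears the ring but now also holds the azide, through N1, and N2 has become the terminal nitrogen. So N1-C5 forms and N2-C4 breaks. In the same step, C4-C6 rises to a double bond and C6-C5 drops to a single bond.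

As drawn, from left to right, this step is a [3,3]-sigmatropic shift of an allylic azide (Winstein rearrangement).

Two questions are open. How high is the saddle point between these two structures? And what becomes of that figure as we pass from one kind of energy to the next? Every figure that comes belongs to the one saddle point, and each is correct for its own kind of energy.

We need a convention to begin with: energies are given in electronic energy at ωB97M-V/def2-TZVP//B3LYP-D3(BJ)/def2-SVP in the gas phase, unless something else is named, and a barrier is counted from the reactant at its lowest located minimum. On that convention, the step has a 27.6 kcal/mol barrier in electronic energy above the reactant at its lowest located minimum at ωB97M-V/def2-TZVP//B3LYP-D3(BJ)/def2-SVP in the gas phase.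

Now bring in the vibrations at their zero point, and the step stands at a 26.2 kcal/mol barrier in electronic energy with zero-point energy above the reactant at its lowest located minimum at ωB97M-V/def2-TZVP//B3LYP-D3(BJ)/def2-SVP in the gas phase. Seen as a shift, going from electronic energy to electronic energy with zero-point energy at B3LYP-D3(BJ)/def2-SVP in the gas phase lowers the barrier, counted from the reactant at its lowest located minimum, by 1.4 kcal/mol.

The enthalpy of activation is the enthalpy difference between the saddle point and the reactant: the electronic energy difference with the zero-point energy and the thermal energy of each structure included.

For this step the calculation places a 25.9 kcal/mol barrier in enthalpy above the reactant at its lowest located minimum at ωB97M-V/def2-TZVP//B3LYP-D3(BJ)/def2-SVP in the gas phase. As a shift, going from electronic energy to enthalpy at B3LYP-D3(BJ)/def2-SVP in the gas phase lowers the barrier, counted from the reactant at its lowest located minimum, by 1.7 kcal/mol.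

Free energy is the next kind, and here the step carries a 27.5 kcal/mol barrier in free energy (harmonic, 1 atm) above the reactant at its lowest located minimum at ωB97M-V/def2-TZVP//B3LYP-D3(BJ)/def2-SVP in the gas phase. Again as a shift, going from electronic energy to free energy (harmonic, 1 atm) at B3LYP-D3(BJ)/def2-SVP in the gas phase moves the barrier, counted from the reactant at its lowest located minimum, by 0.1 kcal/mol, which counts as about the same.

What happens when the low modes get their own treatment? The step then has a 26.9 kcal/mol barrier in free energy (low modes after Grimme, 1 atm) above the reactant at its lowest located minimum at ωB97M-V/def2-TZVP//B3LYP-D3(BJ)/def2-SVP in the gas phase.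

The standard state is the last choice to look at. With that switch the step shows a 27.5 kcal/mol barrier in free energy (harmonic, 1 M) above the reactant at its lowest located minimum at ωB97M-V/def2-TZVP//B3LYP-D3(BJ)/def2-SVP in the gas phase. Its counterpart for the treated low modes is a 26.9 kcal/mol barrier in free energy (low modes after Grimme, 1 M) above the reactant at its lowest located minimum at ωB97M-V/def2-TZVP//B3LYP-D3(BJ)/def2-SVP in the gas phase.

Where does the step lead?

The path has a 5.2 kcal/mol reaction energy in electronic energy between the minima at the two ends of the path at B3LYP-D3(BJ)/def2-SVP in the gas phase.

It also has a 3.1 kcal/mol reaction energy in electronic energy between the minima at the two ends of the path at ωB97M-V/def2-TZVP//B3LYP-D3(BJ)/def2-SVP in the gas phase.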